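Your question was this: when this cyano-substituted diene meets this cyano-substituted alkyne, which way round can the two molecules join, and how high is the barrier each way?

Let us start with what the drawings show, before any calculation. The diene is `N#C[C:5]1=[CH:1]C[CH:7]=[CH:3]1`, a five-membered ring whose double bonds are C1-C5 and C3-C7. The cyano group sits on C5, an inner carbon of the diene, and C5 is bonded directly to C1. The other end of the diene, C7, carries only hydrogen, and so does its neighbour C3. One unlabelled methylene carbon links C1 and C7 across the ring. The alkyne is `C[C:2]#[C:9]C#N`. Its two reacting carbons are C2, which bears a methyl group, and C9, which bears a cyano group.

Neither partner is symmetrical, so two orientations are open. Each end of the diene must find one alkyne carbon, and two new bonds form either way. On the meta path C1 pairs with C9 and C7 pairs with C2: `N#C[C:5]1=[CH:1]C[CH:7]=[CH:3]1.C[C:2]#[C:9]C#N>>C[C:2]1=[C:9](C#N)[C@H:1]2C[C@@H:7]1[CH:3]=[C:5]2C#N`. On the para path C1 pairs with C2 and C7 pairs with C9: `N#C[C:5]1=[CH:1]C[CH:7]=[CH:3]1.C[C:2]#[C:9]C#N>>C[C:2]1=[C:9](C#N)[C@@H:7]2C[C@H:1]1[C:5](C#N)=[CH:3]2`.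

Whichever way the partners turn, the rest of the drawn change is alike. C5-C3 rises to a double bond, while C1-C5 and C3-C7 each drop to a single bond. The triple bond between the two alkyne carbons becomes a double bond. What differs is the placing of the groups. In the meta product the cyano-bearing C9 is bonded to C1, the neighbour of C5 with its own cyano group. In the para product C9 is bonded to C7.

Now, what could one say from the structures alone? The forecaster reasoned that the cyano group on C5 would pull density from C1 and leave C7 as the more nucleophilic end of the diene. The forecaster thought that the alkyne would be polarized with C2 as its electrophilic end and with partial negative character on C9. The forecaster judged that the best match would join C7 to C2 and C1 to C9. The para pairing should then be a mismatch, with the nucleophilic C7 facing the negatively polarized C9. The forecaster expected that the meta path would have the lower barrier.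

The setting, unless another is named: electronic energy, ωB97M-V/def2-TZVP//B3LYP-D3(BJ)/def2-SVP, the gas phase, with a barrier measured from the separated molecules. The blind forecast that the meta path would have the lower barrier does not hold: the barrier in electronic energy above the separated molecules at ωB97M-V/def2-TZVP//B3LYP-D3(BJ)/def2-SVP in the gas phase on the meta path, 20.0 kcal/mol, and that on the para path, 19.3 kcal/mol, are about the same.

Next, let us look at the saddle points themselves. On both paths the reacting atoms form a ring of six atoms at the transition state. Bond orders are Wiberg bond orders in the IAO basis and charges are IAO charges, at B3LYP-D3(BJ)/def2-SVP. Keep in mind that the partner of C2 differs between the two structures: C7 on the meta path, C1 on the para path. On the meta side, C7-C2 at the meta transition state, 2.20 Å, is shorter than C1-C9, 2.30 Å. On the para side, C1-C2 at the para transition state, 2.07 Å, is shorter than C7-C9, 2.47 Å. Reading that second pair as progress, at the para transition state, C1-C2 is further along than C7-C9. As to where the saddle point stands along each path, the transition state is early in both paths.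

With both structures in view, we can return to the energies. The barrier in electronic energy above the separated molecules at ωB97M-V/def2-TZVP//B3LYP-D3(BJ)/def2-SVP in the gas phase of the para path and that of the meta path lie 0.7 kcal/mol apart, which counts as about the same. The para path and the meta path lie too close to name a winner.

What about the two ends of the diene? The two paths are about the same in the charge on C1 and the charge on C7, all at the transition state.

And the products at the close of each path? The reaction energy in electronic energy between the separate, relaxed molecules of the two sides at ωB97M-V/def2-TZVP//B3LYP-D3(BJ)/def2-SVP in the gas phase on the meta path, -37.2 kcal/mol, and that on the para path, -37.8 kcal/mol, are about the same.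

One final pair of barriers belongs beside these: the barrier in electronic energy above the separated molecules at B3LYP-D3(BJ)/def2-SVP in the gas phase on the meta path, 15.4 kcal/mol, is higher than that on the para path, 13.7 kcal/mol.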